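Both reactants are five-membered rings with a methyl group on the nitrogen: the bromo member `CN1[CH2:1][CH:8]=[C:5](Br)[CH2:6]1` and the hydrogen member `CN1[CH2:1][CH:8]=[CH:5][CH2:6]1`. In each, the nitrogen is bonded to C1 and to C6, C1 carries H1, and C6 carries H6. The ring double bond joins C8 and C5. H1-C1 and C6-H6 break and H1-H6 forms, and the ring ends as a pyrrole. The one group that varies stands on C5: a bromine in the bromo member, a hydrogen in the other. C5 gives up no hydrogen of its own. It is bonded to C6, the carbon that gives up H6.

What should a bromine on C5 do to the barrier? The forecaster reasoned that its inductive withdrawal would make C6-H6 easier to stretch. That effect should shave the barrier. The forecaster also reasoned that a halogen would weaken the stabilisation of the product ring. A bromine beside the departing H6 might add a small nudge against its swing toward H1. The forecaster judged that these opposing effects would nearly cancel. It expected the two barriers to come out the same, with a small gap between them.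

Unless something else is named, an energy here is an electronic energy at ωB97M-V/def2-TZVP on geometries from B3LYP-D3(BJ)/def2-SVP in the gas phase, and a barrier is counted from the reactant at its lowest located minimum. The blind forecast that the two barriers would come out about the same does not hold: the barrier in electronic energy above the reactant at its lowest located minimum at ωB97M-V/def2-TZVP//B3LYP-D3(BJ)/def2-SVP in the gas phase for the bromo member, 49.0 kcal/mol, is higher than that for the hydrogen member, 47.4 kcal/mol. On the size of the gap, the blind forecast of 0.5 kcal/mol for the gap between the two barriers in electronic energy above the reactant at its lowest located minimum at ωB97M-V/def2-TZVP//B3LYP-D3(BJ)/def2-SVP in the gas phase came out 1.1 kcal/mol too small. In the calculation, the barrier in electronic energy above the reactant at its lowest located minimum at ωB97M-V/def2-TZVP//B3LYP-D3(BJ)/def2-SVP in the gas phase of the bromo member lies 1.6 kcal/mol above that of the hydrogen member.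

What do the transition states look like at the neighbour of the varied group? The next bond to ask about is C6-H6, set beside H1-C1. In the optimised structures, H1-C1 at the transition state of the bromo member, 1.51 Å, and C6-H6, 1.49 Å, are about the same, and H1-C1 at the transition state of the hydrogen member, 1.50 Å, and C6-H6, 1.50 Å, are about the same.

By bond order is meant the Wiberg bond order in the IAO basis, at B3LYP-D3(BJ)/def2-SVP. How far has each bond come? H1-C1 and C6-H6 are about equally far along at the transition state of the bromo member, and C6-H6 and H1-C1 are about equally far along at the transition state of the hydrogen member. The third bond, H1-H6, enters with the comparison of the members: the two members are about the same in the H1-H6 distance, the H1-C1 distance, the C6-H6 distance, the share of its change in bond order that H1-H6 has made, the share of its change in bond order that H1-C1 has made and the share of its change in bond order that C6-H6 has made, all at the transition state. The transition state is central in both members.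

Where does the step end? Here the calculation finds that the reaction energy in electronic energy between the separate, relaxed molecules of the two sides at ωB97M-V/def2-TZVP//B3LYP-D3(BJ)/def2-SVP in the gas phase for the bromo member, 7.2 kcal/mol, is higher than that for the hydrogen member, 5.3 kcal/mol. The calculation also holds a second pair of barriers: the barrier in electronic energy above the reactant at its lowest located minimum at B3LYP-D3(BJ)/def2-SVP in the gas phase for the bromo member, 46.7 kcal/mol, is higher than that for the hydrogen member, 45.2 kcal/mol.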